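The bonds to be made and broken can be read off the reaction as drawn, `Fc1ccccc1[CH2:1][OH:5].COC[C:4](C)=[O:6]>>Fc1ccccc1[CH:1]=[O:5].COC[C@@H:4](C)[OH:6]`: H1-C4 forms and H5-O6 forms, while H1-C1 breaks and O5-H5 breaks. Each of the two hydrogens changes partner: H1 goes from C1 to C4, and H5 goes from O5 to O6. C1-O5 rises to a double bond and C4-O6 drops to a single bond. C1 is the carbon attached to the benzene ring, with fluorine on the neighbouring ring position; C4 carries a methyl group and a methoxymethyl group. As drawn, from left to right, this step is an uncatalysed transfer of two hydrogens from an alcohol to a carbonyl group.

The saddle point and the minima on both sides were optimised at B3LYP-D3(BJ)/def2-SVP, and every other level in this discussion is a single point on those geometries. How high does this one saddle point stand? How far does that number differ from level to level, and in which direction? The level is B3LYP-D3(BJ)/def2-SVP in the gas phase, the energies are given in electronic energy and a barrier is counted from the separated molecules, unless something else is named.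

The shifts come before the barriers themselves. Start with a level that differs from the geometry's own in both functional and basis set. With B3LYP-D3(BJ)/def2-SVP as the reference, M06-2X/6-31G(d)//B3LYP-D3(BJ)/def2-SVP gives a barrier, counted from the separated molecules, that is 7.3 kcal/mol higher, in electronic energy in the gas phase. The next level changes the functional and keeps the basis set of the geometry's own level. With B3LYP-D3(BJ)/def2-SVP as the reference, ωB97X-D/def2-SVP//B3LYP-D3(BJ)/def2-SVP gives a barrier, counted from the separated molecules, that is 4.0 kcal/mol higher, in electronic energy in the gas phase. The last level keeps that second functional and changes the basis set. With B3LYP-D3(BJ)/def2-SVP as the reference, ωB97X-D/6-311+G(d,p)//B3LYP-D3(BJ)/def2-SVP gives a barrier, counted from the separated molecules, that is 8.6 kcal/mol higher, in electronic energy in the gas phase.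

Now the barriers, in the same order. The reference is a 16.7 kcal/mol barrier in electronic energy above the separated molecules at B3LYP-D3(BJ)/def2-SVP in the gas phase. The first single point yields a 24.0 kcal/mol barrier in electronic energy above the separated molecules at M06-2X/6-31G(d)//B3LYP-D3(BJ)/def2-SVP in the gas phase. The second yields a 20.7 kcal/mol barrier in electronic energy above the separated molecules at ωB97X-D/def2-SVP//B3LYP-D3(BJ)/def2-SVP in the gas phase. The third yields a 25.3 kcal/mol barrier in electronic energy above the separated molecules at ωB97X-D/6-311+G(d,p)//B3LYP-D3(BJ)/def2-SVP in the gas phase.

What remains is the comparison of the two sides of the step, again level by level. The calculation starts from a reaction energy that comes to -2.6 kcal/mol in electronic energy between the separate, relaxed molecules of the two sides at B3LYP-D3(BJ)/def2-SVP in the gas phase. The first single point has a reaction energy that comes to -2.5 kcal/mol in electronic energy between the separate, relaxed molecules of the two sides at M06-2X/6-31G(d)//B3LYP-D3(BJ)/def2-SVP in the gas phase. The second has a reaction energy that comes to -1.6 kcal/mol in electronic energy between the separate, relaxed molecules of the two sides at ωB97X-D/def2-SVP//B3LYP-D3(BJ)/def2-SVP in the gas phase. The third has a reaction energy that comes to -1.1 kcal/mol in electronic energy between the separate, relaxed molecules of the two sides at ωB97X-D/6-311+G(d,p)//B3LYP-D3(BJ)/def2-SVP in the gas phase.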